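Start with the groups at the reacting atoms. The ketene `O=[C:4]=[CH2:3]` ends in a methylene carbon, C3, double-bonded to its central carbon C4. The other ketene, `CC(Cl)=[C:6]=[O:5]`, carries a methyl group and a chlorine on the carbon next to C6, and C6 is double-bonded to O5. One molecule stands on the product side: `C/C(Cl)=[C:6]1\[CH2:3][C:4](=O)[O:5]1`.

As drawn, from left to right, this step is a [2+2] cycloaddition of two ketenes to a 4-alkylidene beta-lactone (the diketene type).

Two bonds are new on the product side, and each links one ketene to the other. C3-C6 forms between the methylene end and the central atom of the substituted ketene. C4-O5 forms between the central carbon of the parent ketene and the oxygen of the substituted one. C3-C4 drops to a single bond, and C6-O5 drops to a single bond. The new ring has four atoms: C3, C4, O5 and C6. The methyl group and the chlorine end up one atom outside that ring, on the carbon attached to C6.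

In this class two molecules become one; for both reaction energies the reactant side's energy is taken off the product side's: a difference between the separate, relaxed molecules of the two sides; the geometries, the harmonic frequencies and the energies all come from one level, B3LYP-D3(BJ)/def2-SVP in the gas phase. In electronic energy the reaction energy is -33.9 kcal/mol, with zero-point energy -29.1 kcal/mol: this step's correction comes to +4.8 kcal/mol. Every vibration keeps some energy even at absolute zero, its zero-point energy; one molecule made from two has more vibrations than the two had together. Whatever the class, over 22,029 computed steps in which two molecules become one, the largest with 28 non-hydrogen atoms, the median correction is +4.5 kcal/mol, four in five from +3.4 kcal/mol to +5.6 kcal/mol; without a class to go by, the estimate is the electronic reaction energy plus 4.5 kcal/mol, give or take 1.1 kcal/mol. That count is mostly of cycloadditions, though, and a whole class of any kind can lie outside its margin. In this one class 134 steps are counted: median correction +4.1 kcal/mol, four fifths of them between +3.8 kcal/mol and +4.7 kcal/mol; this step's own correction lies over that range. To estimate the reaction energy with zero-point energy of a further step of this class, add 4.1 kcal/mol to its electronic reaction energy and allow 0.6 kcal/mol, as far as that range reaches from the median; the two margins come from how far the corrections scatter; the error of the level itself is in neither. On this step, by the count of molecules alone, -33.9 kcal/mol plus 4.5 kcal/mol gives -29.4 kcal/mol, 0.3 kcal/mol from the computed -29.1 kcal/mol: inside the count's margin of 1.1 kcal/mol. The class's rule yields -33.9 kcal/mol plus 4.1 kcal/mol, that is -29.8 kcal/mol, and leaves 0.7 kcal/mol to the computed -29.1 kcal/mol: outside the class's margin of 0.6 kcal/mol; on this step the rule by the count of molecules is the closer of the two.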